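In `C/C(N)=C(/C)C=O`, written with labels as `C/[C:7]([CH:3]=[O:6])=[C:2](/C)N`, the reacting atoms form a chain: C2 is doubly bonded to C7, C7 carries the aldehyde carbon C3, and C3 is doubly bonded to O6. C2 bears an amino group and a methyl group; C7 bears a methyl group; C3 bears a hydrogen. The product `C[C:7]1=[CH:3][O:6][C:2]1(C)N` contains a four-membered ring made of C2, C7, C3 and O6. To reach it, C2-O6 forms, C2-C7 drops to a single bond, C7-C3 rises to a double bond, and C3-O6 drops to a single bond. The amino and methyl groups stay on C2, which in the product is bonded to O6 as well.

At the saddle point the reacting atoms form a ring of four atoms. The saddle point and the minima on both sides were optimised at B3LYP-D3(BJ)/def2-SVP in the gas phase; each of the other levels discussed below enters as a single-point energy on those structures. How high is the barrier of this ring closure, and how far does the number depend on the level that is named with it? What does the ring closure cost between the two minima?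

A convention is needed at this point: barriers are counted from the minimum at the reactant end of the path; unless something else is named they are given in electronic energy, in the gas phase, at B3LYP-D3(BJ)/def2-SVP. For the closure of C2-O6, with the saddle point and the minima on both sides kept as optimised at B3LYP-D3(BJ)/def2-SVP, the barrier in electronic energy above the minimum at the reactant end of the path in the gas phase comes to 37.5 kcal/mol at B3LYP-D3(BJ)/def2-SVP, 37.9 kcal/mol at M06-2X/def2-TZVP and 35.2 kcal/mol at ωB97M-V/def2-TZVP.

The reaction energies are a separate matter. The geometry's own level yields a reaction energy of 30.3 kcal/mol in electronic energy between the minima at the two ends of the path at B3LYP-D3(BJ)/def2-SVP in the gas phase. The next level in the series has a reaction energy of 24.9 kcal/mol in electronic energy between the minima at the two ends of the path at M06-2X/def2-TZVP//B3LYP-D3(BJ)/def2-SVP in the gas phase. The third entry is a reaction energy of 23.9 kcal/mol in electronic energy between the minima at the two ends of the path at ωB97M-V/def2-TZVP//B3LYP-D3(BJ)/def2-SVP in the gas phase.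

What remains is the shift of the barrier against the geometry's own level, for this saddle point alone. For one of the single-point levels, going from B3LYP-D3(BJ)/def2-SVP to M06-2X/def2-TZVP//B3LYP-D3(BJ)/def2-SVP, in electronic energy in the gas phase, moves the barrier, counted from the minimum at the reactant end of the path, by 0.4 kcal/mol, which counts as about the same. For the other, going from B3LYP-D3(BJ)/def2-SVP to ωB97M-V/def2-TZVP//B3LYP-D3(BJ)/def2-SVP, in electronic energy in the gas phase, lowers the barrier, counted from the minimum at the reactant end of the path, by 2.3 kcal/mol.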